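A: In `Clc1cccc(/[C:6](=[CH:3]/[CH:8]=[CH2:9])[CH:7]=[CH2:2])c1>>Clc1cccc([C:6]2=[CH:7][CH2:2][CH2:9][CH:8]=[CH:3]2)c1` the one bond to make is C9-C2, joining the two methylene ends of the chain, and no bond breaks outright.

B: What, then, has to give way along the chain?

A: Read it as drawn, from C2 through C7, C6, C3 and C8 to C9. Three double bonds stand there, C7-C2, C3-C6 and C9-C8, linked by the single bonds C6-C7 and C8-C3.

B: And how do those bonds look in the ring?

A: C7-C2, C3-C6 and C9-C8 each drop to a single bond. C6-C7 and C8-C3 each rise to a double bond.

B: Three double bonds in the open triene, two in the product, and one new single bond to close the chain. Is that the whole count?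

A: It is. The six chain carbons become a six-membered ring, a cyclohexadiene, and its two double bonds are linked through C3-C6.

B: Where does the aryl group stand in all this?

A: It stays on C6 in both structures, with its chlorine meta to that point of attachment, and none of the bonds of the aryl ring change. C6 bears a double bond on both sides of the arrow: to C3 in the triene, to C7 in the ring.

B: Do any hydrogens shift?

A: None do. C2 and C9 carry two hydrogens each in both structures, and C3, C7 and C8 carry one each.

B: C2 and C9 end up as the neighbouring methylene carbons of the ring.

A: Each number in a solvent rests on single points at the gas-phase geometries, in electronic energy at B3LYP-D3(BJ)/def2-SVP, and is set against the gas phase; the barrier is counted from the minimum at the reactant end of the path; up to 0.5 kcal/mol counts as about the same.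

B: For the closure of C9-C2 the calculation finds a barrier of 19.4 kcal/mol in the gas phase.

A: Acetonitrile lowers the barrier by 0.3 kcal/mol in the conductor-like model and lowers it by 0.9 kcal/mol in SMD: the first counts as about the same as in the gas phase.

B: Toluene lowers the barrier by 0.2 kcal/mol in the conductor-like model and lowers it by 0.6 kcal/mol in SMD: the first counts as about the same as in the gas phase.

A: In the conductor-like model the barrier comes out about the same in acetonitrile and in toluene: 0.1 kcal/mol apart.

B: The charges are IAO charges.

A: The labelled atoms are the six chain carbons C2, C7, C6, C3, C8 and C9; at them C9-C2 forms, C7-C2, C3-C6 and C9-C8 drop to single bonds, and C6-C7 and C8-C3 rise to double bonds.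

B: At the transition state the labelled atoms bear about as much charge, signs aside, as at the reactant end of the path.

A: Take 100 steps computed alike whose labelled atoms bear about as much charge, signs aside, at the transition state: acetonitrile in the conductor-like model lowers the barrier in 51 of them, leaves it about the same in 33 and raises it in 16; this step is among the 33 with about the same barrier; in SMD acetonitrile lowers this step's barrier.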